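`CC[C:5]#[N+:1][O-:4].CS[C:3]#[C:8]C`

Let us start with the ring of five atoms on the board: C5, N1 and O4 come from one partner, C3 and C8 from the other. We write the reaction as drawn: `CC[C:5]#[N+:1][O-:4].CS[C:3]#[C:8]C>>CC[c:5]1[n:1][o:4][c:3](SC)[c:8]1C`.

As drawn, from left to right, this step is a 1,3-dipolar cycloaddition of a nitrile oxide to an alkyne.

On the left, C5 carries the ethyl group and is triply bonded to N1. N1 bears the positive charge, and O4, bonded to N1, bears the negative one. In the other partner, C3 carries the sulfur with its methyl group, C8 carries a methyl group, and a triple bond joins the two carbons. On the right, going round the ring, we read C5, N1, O4, C3, C8 and come back to C5. Three bonds of that ring are already drawn on the left: C5-N1 and C8-C3 as triple bonds, N1-O4 as a single bond. The remaining two are new, so two bonds form: C5-C8 and O4-C3. The ethyl group stays on C5, the sulfur on C3 and the methyl group on C8.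

We fix our terms now: the level is B3LYP-D3(BJ)/def2-SVP in the gas phase, the energies are given in electronic energy and a barrier is counted from the complex of the two partners, unless something else is named. Likewise, the bond orders are of Wiberg's kind, in the IAO basis.

Where does the transition state lie? The transition state lies at 20% of the stretch of the path in which the bonds change.

We look at C5-C8 and O4-C3: at 20% of the stretch of the path in which the bonds change, the electronic energy at B3LYP-D3(BJ)/def2-SVP in the gas phase is 20.2 kcal/mol above the complex of the two partners, with C5-C8 at 2.19 Å (bond order 0.28), O4-C3 at 2.57 Å (0.15).

How high is the barrier? The calculation gives a barrier of 20.2 kcal/mol above the complex of the two partners, in electronic energy at B3LYP-D3(BJ)/def2-SVP in the gas phase. Beside it stands a barrier of 23.4 kcal/mol above the complex of the two partners, in electronic energy at ωB97M-V/def2-TZVP//B3LYP-D3(BJ)/def2-SVP in the gas phase.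

How far have the forming bonds come at the transition state? At the transition state the two forming bonds stand, on average, at 18% of their change in bond order; under 40% counts as early and over 60% as late, so it is early; the per cent of the stretch measures something else, the place on the way.

Do the two new bonds change together or one after the other? Along the path C5-C8 changes before O4-C3.

Where on the stretch does each of them reach the middle of its change? C5-C8 reaches half of its change at 37% of the stretch of the path in which the bonds change, and O4-C3 reaches half of its change at 63% of that stretch.

The path has a single stage.

Then we read C5-C8 and O4-C3 once more: at 75% of the stretch of the path in which the bonds change, the electronic energy at B3LYP-D3(BJ)/def2-SVP in the gas phase is 27.5 kcal/mol below the complex of the two partners, with C5-C8 at 1.51 Å (bond order 1.06), O4-C3 at 1.90 Å (0.70).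

The path goes on beyond the point at 75% of that stretch: the energy there is still 42.7 kcal/mol above the minimum at the product end of the path.

For the step as drawn, we have a reaction energy that comes to -70.2 kcal/mol between the minima at the two ends of the path, in electronic energy at B3LYP-D3(BJ)/def2-SVP in the gas phase.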